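I have two bonds to deal with in `C[CH:1](C)[N+:3](N)(N)/C=[C-:8]/N>>C[CH:1](C)/[C:8](N)=C\[N:3](N)N`: C1-C8 forms and C1-N3 breaks. That is the whole list. I commit to it and read the structures. C1 is the central carbon of an isopropyl group: it carries two methyl groups and one hydrogen. In the reactant it is bonded to N3. N3 has four neighbours: C1, two amino groups and a carbon of the double bond. N3 carries the formal plus charge. C8 is the other carbon of that double bond. It has one amino group and the formal minus charge. So one carbon stands between N3 and C8. In the product C1 is bonded to C8. N3 now has three neighbours and no formal charge. C8 has no formal charge either. The double bond is drawn on both sides, and the amino groups stay where they were. C1 is the one atom that changes partners. So the isopropyl group moves from N3 to C8, across the carbon that links them, and the two formal charges are gone.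

Now I write down what is open. How high is the barrier for this move? Where on the path does the transition state lie? Do C1-C8 and C1-N3 change together, or one after the other? Does the path pass through an intermediate, or does it run as one stage from end to end?

I settle my terms. By bond order is meant the Wiberg bond order in the IAO basis. Unless something else is named, an energy here is an electronic energy at B3LYP-D3(BJ)/def2-SVP in the gas phase, and a barrier is counted from the minimum at the reactant end of the path.

I walk the path from the reactant end. My eyes stay on C1 and its two partners, N3 and C8. 24% into the stretch of the path in which the bonds change, the electronic energy at B3LYP-D3(BJ)/def2-SVP in the gas phase stands at 29.7 kcal/mol above the minimum at the reactant end of the path; C1-C8 is 2.63 Å long (bond order 0.10), C1-N3 is 1.99 Å long (0.61).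

Next I go to the top of the profile. How high does it reach? The calculation gives a 39.4 kcal/mol barrier in electronic energy above the minimum at the reactant end of the path at B3LYP-D3(BJ)/def2-SVP in the gas phase. Right beside it stands a 46.9 kcal/mol barrier in electronic energy above the minimum at the reactant end of the path at ωB97M-V/def2-TZVP//B3LYP-D3(BJ)/def2-SVP in the gas phase.

Where is that top? The transition state lies at 44% of the stretch of the path in which the bonds change, and judged by how far the bond changes have come, the transition state is central. How do C1-C8 and C1-N3 stand at that spot? 44% into the stretch of the path in which the bonds change, the electronic energy at B3LYP-D3(BJ)/def2-SVP in the gas phase stands at 39.4 kcal/mol above the minimum at the reactant end of the path; C1-C8 is 2.52 Å long (bond order 0.36), C1-N3 is 2.26 Å long (0.32).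

I compare the two bonds next. At the transition state, C1-C8 is less advanced than C1-N3. Each bond has its own midpoint of change, and I want both. C1-N3 reaches half of its change at 35% of the stretch of the path in which the bonds change, and C1-C8 reaches half of its change at 54% of that stretch.

Is there a stop on the way? The path has a single stage.

I keep going past the transition state. I look at C1 once more. What is left of C1-N3, and where does C1-C8 stand? 99% into the stretch of the path in which the bonds change, the electronic energy at B3LYP-D3(BJ)/def2-SVP in the gas phase stands at 3.2 kcal/mol below the minimum at the reactant end of the path; C1-C8 is 1.87 Å long (bond order 0.90), C1-N3 is 2.56 Å long (0.02).

At 99% of that stretch the path is not yet at its end: the energy there lies 47.3 kcal/mol above the minimum at the product end of the path. End to end, the calculation finds a -50.5 kcal/mol reaction energy in electronic energy between the minima at the two ends of the path at B3LYP-D3(BJ)/def2-SVP in the gas phase.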